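The ring of atoms in which the bonds change can be read from the labels of the reaction as drawn: `COC(=O)[N-:8]/[N+:9](C)=[N:1]/C.C[C:6]#[C:4]Br>>COC(=O)[N:8]1[N:9](C)[N:1](C)[C:6](C)=[C:4]1Br`. At the saddle point the reacting atoms form a ring of five: N8, N9 and N1 from one molecule, C4 and C6 from the other.

As drawn, from left to right, this step is a 1,3-dipolar cycloaddition of an azimine to an alkyne.

The azimine is an open chain of three nitrogens, N8, N9 and N1. As drawn, N8 bears a formal negative charge and N9 a formal positive charge; N9 is joined to N1 by a double bond and to N8 by a single bond. The two ends of the chain carry different groups: N8 bears a methoxycarbonyl group, attached through its carbonyl carbon, and N1 bears a methyl group. The middle nitrogen, N9, bears a methyl group of its own. In the alkyne, C4 and C6 are joined by a triple bond; C4 bears a bromine atom and C6 a methyl group.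

Two bonds form, each between an end of the nitrogen chain and a carbon of the alkyne. N1-C6 is a new bond between the nitrogen and the carbon that each bear a methyl group. N8-C4 is a new bond between the nitrogen bearing the methoxycarbonyl group and the carbon bearing bromine. No bond breaks as drawn. N1-N9 drops to a single bond, and C6-C4 goes from a triple bond to a double bond. N9-N8 is drawn as a single bond on both sides of the arrow. The formal charges on N8 and N9 are absent from the product as drawn.

Every substituent stays on its atom. The product holds N8, N9, N1, C6 and C4 in one ring, with three nitrogens in a row, each bearing its group, and a double bond between the two carbons. Bromine on C4 stands next to N8 with its methoxycarbonyl group, and the methyl group on C6 stands next to N1 with its methyl group.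

The two ends of the step are now plain from the structures. How far along the path between them does the saddle point lie?

Energies are electronic, at B3LYP-D3(BJ)/def2-SVP in the gas phase, counted from the complex of the two partners; how far a bond has come means the share made of its change in Wiberg bond order between the path's two ends. The barrier comes to 17.3 kcal/mol, the reaction energy to -49.3 kcal/mol. The saddle point in numbers: N1-C6 2.20 Å (bond order 0.31) and N8-C4 2.22 Å (bond order 0.27). At the saddle point the two forming bonds have come 27% of their way on the mean; its class, 158 steps computed alike, has a median of 30%, with eight of ten from 28% to 32%: this step lies at the lower edge of that span, within a point of its end. These steps split at their median reaction energy, -51.5 kcal/mol: the more downhill half has its saddle points at a median of 29%, the other half at 30%: within a point of each other: in this class the two halves do not part; this step is of the less downhill half. Taken class by class, 87 classes computed alike: the classes' saddle points lie at a median of 27% in the third with the most downhill median reaction energies (-107.9 kcal/mol to -31.5 kcal/mol), 39% in the middle third, 51% in the third at the uphill end (-9.5 kcal/mol to +39.7 kcal/mol); this step's class, at -51.5 kcal/mol, belongs to the first third; for related steps textbooks know this direction, the more downhill the earlier the saddle point, as the Hammond postulate. A next step of this step's class has 2 points to allow for around the class's median: eight of ten or more of its steps keep within that.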